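Notes to self on this step. The ketene `O=[C:6]=[CH:9]F` has its fluorine on C9, and C9 is doubly bonded to C6, which also carries the ketene oxygen. The aldehyde `CC[CH:2]=[O:4]` is simpler: C2 bears an ethyl group and is doubly bonded to O4. Two bonds form, C9-C2 and C6-O4. C9-C6 drops to a single bond and C2-O4 drops to a single bond. The product `CC[C@H]1OC(=O)[C@@H]1F` is a four-membered lactone.

Two questions from here: what does the step cost, and what does it release? The forecaster reasoned that bringing two pi systems together into a small ring should be costly. It reasoned that the fluorine on C9 should make C6 more electrophilic and lower the barrier somewhat. The ethyl group on C2 was thought to help O4 act as a nucleophile slightly. For the whole step, the forecaster reasoned that trading two pi bonds for two sigma bonds should pay well. The four-membered lactone should give back a good part of that gain, and fluorine on a saturated carbon should add a little stabilization. From that one would expect a clearly downhill step.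

Now the conventions. Unless something else is named, an energy here is an electronic energy at ωB97M-V/def2-TZVP on geometries from B3LYP-D3(BJ)/def2-SVP in the gas phase, and a barrier is counted from the separated molecules. The calculation arrives at a barrier in electronic energy above the separated molecules at ωB97M-V/def2-TZVP//B3LYP-D3(BJ)/def2-SVP in the gas phase that comes to 11.8 kcal/mol. The blind forecast of 33.0 kcal/mol for the barrier in electronic energy above the separated molecules at ωB97M-V/def2-TZVP//B3LYP-D3(BJ)/def2-SVP in the gas phase came out 21.2 kcal/mol too high. Comparing the two sides, the computed result is a -44.8 kcal/mol reaction energy in electronic energy between the separate, relaxed molecules of the two sides at ωB97M-V/def2-TZVP//B3LYP-D3(BJ)/def2-SVP in the gas phase. The blind forecast of -24.0 kcal/mol for the reaction energy in electronic energy between the separate, relaxed molecules of the two sides at ωB97M-V/def2-TZVP//B3LYP-D3(BJ)/def2-SVP in the gas phase came out 20.8 kcal/mol too high.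

Back to the barrier, and to where its count begins. The same saddle point carries a barrier in electronic energy above the complex of the two partners at ωB97M-V/def2-TZVP//B3LYP-D3(BJ)/def2-SVP in the gas phase that comes to 16.7 kcal/mol. As for the gap between the two zeros, counted from the complex of the two partners the barrier in electronic energy at B3LYP-D3(BJ)/def2-SVP in the gas phase is 6.5 kcal/mol higher than counted from the separated molecules. Keep basis-set superposition in mind: with a double-zeta basis, partners that sit close use each other's basis functions, so the complex and the saddle point both come out a few kcal/mol too low relative to the separated molecules.

Next, keep the geometries and swap the method. The barrier in electronic energy above the separated molecules in the gas phase, always with the saddle point and the minima on both sides as optimised at B3LYP-D3(BJ)/def2-SVP, comes to 8.3 kcal/mol at B3LYP-D3(BJ)/def2-SVP, 10.9 kcal/mol at B3LYP/6-31G(d), 13.0 kcal/mol at ωB97X-D/def2-TZVP and 11.8 kcal/mol at ωB97M-V/def2-TZVP. Taking the shifts one at a time, in electronic energy in the gas phase, the change from B3LYP-D3(BJ)/def2-SVP to B3LYP/6-31G(d)//B3LYP-D3(BJ)/def2-SVP raises the barrier, counted from the separated molecules, by 2.5 kcal/mol. Likewise, in electronic energy in the gas phase, the change from B3LYP-D3(BJ)/def2-SVP to ωB97X-D/def2-TZVP//B3LYP-D3(BJ)/def2-SVP raises the barrier, counted from the separated molecules, by 4.6 kcal/mol.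

Solvent comes last, with two continuum models for each of two solvents. Going from the gas phase to a conductor-like polarizable continuum model of acetonitrile at B3LYP-D3(BJ)/def2-SVP, in electronic energy, moves the barrier, counted from the separated molecules, by 0.3 kcal/mol, which counts as about the same, while going from the gas phase to the SMD (solvation model based on density) continuum model of acetonitrile at B3LYP-D3(BJ)/def2-SVP, in electronic energy, lowers the barrier, counted from the separated molecules, by 1.3 kcal/mol. For the second solvent, going from the gas phase to a conductor-like polarizable continuum model of toluene at B3LYP-D3(BJ)/def2-SVP, in electronic energy, moves the barrier, counted from the separated molecules, by 0.1 kcal/mol, which counts as about the same, and going from the gas phase to the SMD (solvation model based on density) continuum model of toluene at B3LYP-D3(BJ)/def2-SVP, in electronic energy, moves the barrier, counted from the separated molecules, by 0.6 kcal/mol, which counts as about the same.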